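Which bonds change when these two molecules react, and what barrier should I allow for on a step like this one?

The bonds to make and to break sit between the labelled atoms of this reaction: `COC(=O)[N-:7][N+:4](C)=[CH2:3].C[Se][CH:6]=[CH2:5]>>COC(=O)[N:7]1[N:4](C)[CH2:3][CH2:5][C@H:6]1[Se]C`. The step drawn here, read from left to right, is a 1,3-dipolar cycloaddition of an azomethine imine to an alkene.

Take the two molecules in turn. The azomethine imine is `COC(=O)[N-:7][N+:4](C)=[CH2:3]`. Its reacting chain runs from N7 through N4 to C3. N7 carries the formal negative charge and a methoxycarbonyl group. N4 carries the formal positive charge and a methyl group, and it is doubly bonded to C3, a methylene end. The alkene is `C[Se][CH:6]=[CH2:5]`. C5 is its methylene end, and C6, joined to C5 by the double bond, bears one hydrogen and a methylselanyl group, attached through selenium.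

Now the changes. C3-C5 forms, joining the methylene end of the azomethine imine to the methylene end of the alkene. N7-C6 forms, joining the negatively charged nitrogen to the carbon that bears selenium. C3-N4 drops to a single bond, and C5-C6 drops to a single bond. Neither of these two comes apart: their atoms stay joined.

What is new in the product is a neutral ring of five atoms, closed through N7, N4, C3, C5 and C6, with both formal charges gone. C3 and C5 are now adjacent methylene groups, and C6, bearing nitrogen, selenium, carbon and hydrogen, is a stereocentre, drawn with one configuration.

Electronic energies in the gas phase, barriers from the complex of the two partners; both levels on geometries from B3LYP-D3(BJ)/def2-SVP. A complex of the two molecules lies 8.6 kcal/mol below them at B3LYP-D3(BJ)/def2-SVP, and the saddle point 0.3 kcal/mol below them: counted from the separated molecules the barrier would be negative, so the barriers here count from the complex. One caution: in a basis of this size each partner borrows the other's basis functions once the two are close, which lowers the complex and the transition state by a few kcal/mol against the separated molecules (basis-set superposition). This step's barrier is 8.3 kcal/mol at B3LYP-D3(BJ)/def2-SVP and 11.0 kcal/mol at ωB97M-V/def2-TZVP: it moves by +2.7 kcal/mol. Its class, 133 steps computed alike, has a median of +3.7 kcal/mol for that change, with eight of ten from +2.5 kcal/mol to +4.4 kcal/mol: this step lies inside that span. What to allow for on a next step of this class computed alike: 1.2 kcal/mol around the barrier at B3LYP-D3(BJ)/def2-SVP with the class's median added, as in eight of ten or more of these steps. This step's own sum, 12.0 kcal/mol, misses its barrier at ωB97M-V/def2-TZVP by 1.0 kcal/mol: within the allowance; without the median added the miss is 2.7 kcal/mol; this step is itself among the 133 steps counted.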